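Trust nothing beyond the drawing: `C1COC([c:13]2[cH:11][cH:5][c:9]([O:1][CH2:8][CH:6]=[CH2:3])[cH:12][cH:4]2)O1>>C1COC([C:13]2=[CH:11][C@@H:5]([CH2:3][CH:6]=[CH2:8])[C:9](=[O:1])[CH:12]=[CH:4]2)O1`. Which atoms carry what? O1 sits on the ring carbon C9 and carries the allyl chain, with C8 bonded to O1, C6 in the middle and C3 as its methylene end. C5 is a ring carbon next to C9 and bears one hydrogen. The acetal ring stands on C13, opposite C9 in the ring. On the right-hand side, C9 is a ketone carbon with O1 as its oxygen, C5 bears the chain through C3, and C8 is now the methylene end. C5-C3 forms and O1-C8 breaks. C9-O1 rises to a double bond, C8-C6 rises to a double bond and C6-C3 drops to a single bond.

The step drawn here, read from left to right, is a Claisen-type [3,3]-sigmatropic rearrangement of an allyl vinyl or allyl aryl ether, sulfide or amine.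

The forecaster reasoned that the benzene ring would be given up in this step. The forecaster thought that this loss would raise the barrier. It reasoned that the forming bond at C5 would have to pay that cost, so O1-C8 should change before C5-C3. The forecaster expected a late transition state, since the loss should shift it toward the product. It reasoned that the step would run in one stage, with no intermediate. The forecaster guessed a figure for the barrier.

Test each claim against the calculation. The level is B3LYP-D3(BJ)/def2-SVP in the gas phase, the energies are given in electronic energy and a barrier is counted from the minimum at the reactant end of the path, unless something else is named. The bond orders are of Wiberg's kind, in the IAO basis and the charges are IAO charges.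

How long are C5-C3 and O1-C8 on the climb? Once 25% of the stretch of the path in which the bonds change lies behind, the electronic energy at B3LYP-D3(BJ)/def2-SVP in the gas phase has come to 26.6 kcal/mol above the minimum at the reactant end of the path; C5-C3 measures 2.46 Å (bond order 0.12), O1-C8 measures 1.78 Å (0.66).

Is there an intermediate between the two ends of the path? The blind forecast that the path would run in one stage holds: the path has a single stage.

At the saddle point the six atoms of the ring in which the bonds form and break lie roughly as in the chair form of cyclohexane. Where on the stretch does the transition state lie? The transition state is reached at 53% of the stretch of the path in which the bonds change. How far have the two bonds come there? The blind forecast that the transition state would be late does not hold: early or late is judged here by the bond orders: on average the two forming and breaking bonds have come 54% of their way at the transition state (early under 40%, late over 60%), which makes it central; the place on the way, in per cent of the stretch, is a second measure.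

Which of O1-C8 and C5-C3 moves first? The blind forecast that O1-C8 would change before C5-C3 along the path holds: along the path O1-C8 changes before C5-C3. O1-C8 is half changed at 39% of the stretch of the path in which the bonds change, and C5-C3 is half changed at 61% of that stretch. And at the transition state itself? At the transition state, C5-C3 is less advanced than O1-C8.

How high is the climb? The calculation gives a barrier that comes to 40.0 kcal/mol above the minimum at the reactant end of the path, in electronic energy at ωB97M-V/def2-TZVP//B3LYP-D3(BJ)/def2-SVP in the gas phase. Beside it stands a barrier that comes to 34.6 kcal/mol above the minimum at the reactant end of the path, in electronic energy at B3LYP-D3(BJ)/def2-SVP in the gas phase. The blind forecast of 32.0 kcal/mol for the barrier in electronic energy above the minimum at the reactant end of the path at B3LYP-D3(BJ)/def2-SVP in the gas phase lies 2.6 kcal/mol under the calculated value.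

What do C5-C3 and O1-C8 measure further down the path? Once 76% of the stretch of the path in which the bonds change lies behind, the electronic energy at B3LYP-D3(BJ)/def2-SVP in the gas phase has come to 29.6 kcal/mol above the minimum at the reactant end of the path; C5-C3 measures 1.93 Å (bond order 0.66), O1-C8 measures 2.34 Å (0.11). The point at 76% of that stretch is not the path's end: its energy stands 17.6 kcal/mol above the minimum at the product end of the path. The whole step carries a reaction energy that comes to 12.0 kcal/mol between the minima at the two ends of the path, in electronic energy at B3LYP-D3(BJ)/def2-SVP in the gas phase.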